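`C[CH:3]([OH:2])[C:4]1(C)O[CH2:9]1`

As drawn, C3 bears a methyl group, a hydrogen and the hydroxyl oxygen O2, and next to it C4 bears a methyl group and belongs to a three-membered ring with the ring oxygen and the methylene carbon C9. The step under discussion is `C[CH:3]([OH:2])[C:4]1(C)O[CH2:9]1>>C[CH:3]1[CH2:9]O[C:4]1(C)[OH:2]`. C3-C9 forms and C4-O2 forms, while C4-C9 breaks and C3-O2 breaks. The drawn product has a four-membered ring in place of the three-membered one, with the hydroxyl group now on C4.

The forecaster reasoned that O2 and C9 would have to pass each other over the bond between C3 and C4. It thought this exchange would be intrinsically costly, because both groups would be partly bridged at the same time. The forecaster expected a high barrier. It reasoned that lengthening of C3-O2 would give C3 electrophilic character, which would draw C9 across. The forecaster reasoned that C4-C9 would loosen before C3-C9 had substantially formed. O2 should then swing onto C4 once C4 had become electron poor. The forecaster pictured a single transition state of roughly midway geometry. It expected a path with two recognizable stages around that transition state.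

For the path itself, what follows is electronic energy at B3LYP-D3(BJ)/def2-SVP in the gas phase wherever nothing else is named, with each barrier counted from the minimum at the reactant end of the path. The bond orders are of Wiberg's kind, in the IAO basis. Consider the bonds C4-C9 and C3-O2: at 4% of the stretch of the path in which the bonds change the electronic energy at B3LYP-D3(BJ)/def2-SVP in the gas phase is 40.9 kcal/mol above the minimum at the reactant end of the path, with C3-C9 at 2.48 Å (bond order 0.02), C4-O2 at 2.25 Å (0.03), C4-C9 at 1.64 Å (0.88), C3-O2 at 1.70 Å (0.83).

Where does the transition state lie? The transition state comes at 47% of the stretch of the path in which the bonds change. On its position by bond order, the blind forecast that the transition state would be central holds: the four forming and breaking bonds have made 51% of their change in bond order at the transition state, on average: by that measure (under 40% early, over 60% late) it is central; where it lies on the way, in per cent of the stretch, is another measure.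

How high is that saddle point? The calculation gives a 98.7 kcal/mol barrier in electronic energy above the minimum at the reactant end of the path at ωB97M-V/def2-TZVP//B3LYP-D3(BJ)/def2-SVP in the gas phase. Beside it stands a 93.2 kcal/mol barrier in electronic energy above the minimum at the reactant end of the path at B3LYP-D3(BJ)/def2-SVP in the gas phase. The blind forecast of 58.0 kcal/mol for the barrier in electronic energy above the minimum at the reactant end of the path at B3LYP-D3(BJ)/def2-SVP in the gas phase was 35.2 kcal/mol too low.

Do the bonds change together or one after the other? Along the path C4-C9 and C3-O2 change together. Along the path C3-C9 lags behind C3-O2. C4-C9 reaches half of its change at 35% of the stretch of the path in which the bonds change, and C3-C9 reaches half of its change at 56% of that stretch. The blind forecast that C4-C9 would change before C3-C9 along the path holds: along the path C4-C9 changes before C3-C9. As for the shape of the path, the forecast that the path would run in two stages does not hold: the path runs in one stage.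

Now take C3-C9 and C4-O2: at 99% of the stretch of the path in which the bonds change the electronic energy at B3LYP-D3(BJ)/def2-SVP in the gas phase is 39.5 kcal/mol above the minimum at the reactant end of the path, with C3-C9 at 1.91 Å (bond order 0.90), C4-O2 at 1.55 Å (0.89), C4-C9 at 2.12 Å (0.02), C3-O2 at 2.30 Å (0.03). The point at 99% of that stretch is not the path's end: its energy stands 50.0 kcal/mol above the minimum at the product end of the path. The calculation gives a -10.5 kcal/mol reaction energy in electronic energy between the minima at the two ends of the path at B3LYP-D3(BJ)/def2-SVP in the gas phase.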